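`Cl[C:6]#[CH:2].C[S:9][OH:5]`

Chlorine sits on C6 of the alkyne `Cl[C:6]#[CH:2]`, and C2, the other end of the triple bond, carries a hydrogen. In the sulfenic acid `C[S:9][OH:5]`, a methyl group sits on S9, and S9 is joined to O5, which bears H5. The product side is a single molecule, `C[S@@:9](/[CH:2]=[CH:6]/Cl)=[O:5]`. The step drawn here, read from left to right, is a syn addition of a sulfenic acid to an alkyne over five centres, giving the vinyl sulfoxide.

The alkyne is chloroacetylene and the acid is methanesulfenic acid. The new bonds are C2-S9 and C6-H5, and O5-H5 is gone: H5 passes from O5 to C6. C2 and C6, joined by a triple bond in the alkyne, are joined by a double bond in the product, where C6 bears chlorine and the former H5 and C2 bears S9 and a hydrogen. O5, singly bonded to S9 in the acid, has a double bond to S9 in the product. Across the carbon-carbon double bond, S9 and the chlorine are drawn trans.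

The energies are electronic, in the gas phase; the geometries come from B3LYP-D3(BJ)/def2-SVP and stay the same at both levels; by reaction energy is meant the difference between the separate, relaxed molecules of the two sides. For this step the calculation gives a reaction energy of -27.3 kcal/mol at B3LYP/def2-SVP and of -32.3 kcal/mol at B3LYP-D3(BJ)/def2-SVP, a shift of -5.0 kcal/mol. For this class (339 counted steps), the same change of level shifts the reaction energy by -6.9 kcal/mol in the median, by -9.5 kcal/mol to -5.3 kcal/mol in eight of ten; this step is among those counted and lies over that span. With a further step of this class in hand, the reaction energy at B3LYP-D3(BJ)/def2-SVP is estimated as the one at B3LYP/def2-SVP less 6.9 kcal/mol, usually to within 2.6 kcal/mol (how far that span reaches from its median); that margin is on the change of level alone. Applied to this step, the rule turns -27.3 kcal/mol into -34.2 kcal/mol (less 6.9 kcal/mol), against -32.3 kcal/mol at B3LYP-D3(BJ)/def2-SVP, a gap of 1.9 kcal/mol, inside the margin; taken over unchanged, the value at B3LYP/def2-SVP would lie 5.0 kcal/mol from the one at B3LYP-D3(BJ)/def2-SVP; since the margin is the span's longer side, a step beyond the end nearer the median can still lie inside it.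

How often such an estimate holds was counted on some computed cases of the class; for further cases it may hold less often.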